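Look at the two molecules on the board, `COC(=O)[N-:1]/[N+:6](C)=[N:7]/C` and `C[C:5]#[C:8]CC#N`. What sits on the reacting atoms? Start with the chain of three nitrogens. N1 carries a formal minus charge and the ester group, N6 carries a formal plus charge and a methyl group, and N7 carries a methyl group of its own. Now the alkyne. C5 and C8 are the two ends of the triple bond: C5 bears a methyl group, and C8 bears a cyanomethyl group.

What can these two partners do? Each end of the nitrogen chain can bond to one end of the triple bond, and you can pair them in two ways. Path 1 joins N7 to C5 and N1 to C8, and it ends at `COC(=O)[N:1]1[C:8](CC#N)=[C:5](C)[N:7](C)[N:6]1C`. Path 2 joins N7 to C8 and N1 to C5, and it ends at `COC(=O)[N:1]1[C:5](C)=[C:8](CC#N)[N:7](C)[N:6]1C`. Both products hold a five-membered ring. On both paths N7-N6 drops to a single bond and C5-C8 drops to a double bond. The same atoms react, then, and only the pairing differs.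

Which pairing would you bet on from the drawings alone? The forecaster reasoned that the cyano group would pull electron density away from C8 through the methylene. It reasoned that N1 would stay the nucleophilic end of the chain and that N7 would be the electrophilic end. The forecaster expected that N1 with C8 and N7 with C5 would be the matching pairs. It judged that the ester group beside the cyanomethyl group would cost path 1 only a small penalty. The forecaster expected that path 1 would have the lower barrier.

Barriers are counted from the separated molecules; unless something else is named they are given in electronic energy, in the gas phase, at ωB97M-V/def2-TZVP//B3LYP-D3(BJ)/def2-SVP. The blind forecast that path 1 would have the lower barrier does not hold: the barrier in electronic energy above the separated molecules at ωB97M-V/def2-TZVP//B3LYP-D3(BJ)/def2-SVP in the gas phase on path 1, 14.1 kcal/mol, and that on path 2, 13.8 kcal/mol, are about the same.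

So what do the two transition states look like? For what comes next, the bond orders are of Wiberg's kind, in the IAO basis, at B3LYP-D3(BJ)/def2-SVP. Start with path 1 and ask how long the forming bonds are. N1-C8 at the transition state of path 1, 2.11 Å, is shorter than N7-C5, 2.19 Å. And how far has each bond come? N7-C5 has made 29% of its change in bond order at the transition state of path 1, and N1-C8 has made 33% of its change in bond order. At the transition state of path 1, N1-C8 and N7-C5 are about equally far along.

What do you see on path 2? The optimised structure has N7-C8 at 2.14 Å and N1-C5 at 2.17 Å at the transition state of path 2. Now the bond orders again: N7-C8 has made 32% of its change in bond order, and N1-C5 has made 30% of its change in bond order. N7-C8 and N1-C5 are about equally far along at the transition state of path 2.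

Where on the way to the products do these saddle points stand? The transition state is early in both paths.

Now put the two paths side by side. The barrier in electronic energy above the separated molecules at ωB97M-V/def2-TZVP//B3LYP-D3(BJ)/def2-SVP in the gas phase of path 2 and that of path 1 lie 0.3 kcal/mol apart, which counts as about the same, and path 2 and path 1 lie too close to name a winner.

What do you find if you go back to the level of the geometries? The barrier in electronic energy above the separated molecules at B3LYP-D3(BJ)/def2-SVP in the gas phase on path 1, 6.8 kcal/mol, and that on path 2, 6.5 kcal/mol, are about the same.

And what about the two products that you drew at the start? The reaction energy in electronic energy between the separate, relaxed molecules of the two sides at ωB97M-V/def2-TZVP//B3LYP-D3(BJ)/def2-SVP in the gas phase on path 2, -65.1 kcal/mol, is higher than that on path 1, -66.2 kcal/mol.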